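`C=[CH:9][N:7]([N:5]=[NH2+])[CH2-:3]`

Let us start with the bonds. N5-C9 forms and C9-N7 breaks; beside them, C3-N7 rises to a double bond. Write the step out and you see it at a glance: `C=[CH:9][N:7]([N:5]=[NH2+])[CH2-:3]>>C=[CH:9][N:5](N)[N:7]=[CH2:3]`.

What does that mean for the skeleton? In `C=[CH:9][N:7]([N:5]=[NH2+])[CH2-:3]` the vinyl carbon C9 is attached to N7, the nitrogen that also carries the negatively charged methylene C3 and the neighbouring nitrogen N5. N5 in turn is doubly bonded to a terminal nitrogen that bears the positive charge. In `C=[CH:9][N:5](N)[N:7]=[CH2:3]` the vinyl group stands on N5, the terminal nitrogen has become an amino group, and both formal charges are gone. So the vinyl group moves from one nitrogen to the adjacent one.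

Where do the geometries come from? The saddle point and the minima on both sides of it were optimised at B3LYP-D3(BJ)/def2-SVP in the gas phase. Every other level you will hear about is a single point on those geometries.

Now you can put the questions. How high is the climb for this vinyl shift? And how far does that number depend on the level that is named with it?

One convention comes with the energies: what follows is electronic energy at B3LYP-D3(BJ)/def2-SVP in the gas phase wherever nothing else is named, with each barrier counted from the minimum at the reactant end of the path.

Take the shifts in turn, beginning with the level that keeps the basis set of the optimisation. Here, set against B3LYP-D3(BJ)/def2-SVP, B3LYP/def2-SVP//B3LYP-D3(BJ)/def2-SVP moves the barrier, counted from the minimum at the reactant end of the path, by 0.1 kcal/mol, which counts as about the same, both in electronic energy in the gas phase. Next comes the level with another name in both parts, and there, set against B3LYP-D3(BJ)/def2-SVP, ωB97M-V/def2-TZVP//B3LYP-D3(BJ)/def2-SVP moves the barrier, counted from the minimum at the reactant end of the path, by 0.7 kcal/mol, which counts as about the same, both in electronic energy in the gas phase.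

And the barriers themselves? The calculation finds that on the geometries optimised at B3LYP-D3(BJ)/def2-SVP, the saddle point's and those of the minima on both sides, the barrier in electronic energy above the minimum at the reactant end of the path in the gas phase comes to 43.3 kcal/mol at B3LYP-D3(BJ)/def2-SVP, 43.2 kcal/mol at B3LYP/def2-SVP and 42.7 kcal/mol at ωB97M-V/def2-TZVP.

What about the other end of the path? At the geometry's own level the step shows a -19.8 kcal/mol reaction energy in electronic energy between the minima at the two ends of the path at B3LYP-D3(BJ)/def2-SVP in the gas phase. The second level yields a -20.1 kcal/mol reaction energy in electronic energy between the minima at the two ends of the path at B3LYP/def2-SVP//B3LYP-D3(BJ)/def2-SVP in the gas phase. The third comes with a -20.7 kcal/mol reaction energy in electronic energy between the minima at the two ends of the path at ωB97M-V/def2-TZVP//B3LYP-D3(BJ)/def2-SVP in the gas phase.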